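Begin at the reactant end of the path, before any bond has started to change. Here is the whole reaction, with its reacting atoms labelled: `C[Si](C)(C)C[C:7]1=[CH:3][CH:6]=[CH:5][C@H:2]1[SiH3:1]>>C[Si](C)(C)C[C@:7]1([SiH3:1])[CH:3]=[CH:6][CH:5]=[CH:2]1`. As drawn, from left to right, this step is a [1,5]-sigmatropic shift of a silyl group around a cyclopentadiene ring.

Take the left-hand molecule with me. What do you see? You see a five-membered ring of carbon atoms: walk round it and you pass C7, C3, C6, C5 and C2, and then you are back at C7. Two double bonds are drawn in this ring, C7-C3 and C6-C5, and the single bond C3-C6 joins them. C2 is the one ring carbon with no double bond. It carries a hydrogen and the silyl group, attached through Si1-C2, and Si1 itself bears three hydrogens.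

What sits next to the reacting atoms? C2 has two ring neighbours, C5 and C7. C5 carries a hydrogen, as do C3 and C6. C7 carries no hydrogen. Its substituent is the trimethylsilylmethyl group: a methylene attached to the ring, then a second silicon with three methyl groups on it.

Now look at the right-hand molecule. The same five carbon atoms make up the ring, and Si1 has a new place. It stands on C7, the ring neighbour of C2 that bears the trimethylsilylmethyl group. C7 is now the ring carbon with no double bond, and it carries two substituents, the silyl group and the trimethylsilylmethyl group. C2 keeps its hydrogen and is now part of a double bond.

Which bonds have to change to get you from left to right? At silicon there are two: Si1-C7 forms and Si1-C2 breaks. Inside the ring there are four. C2-C5 rises to a double bond, and C3-C6 rises to a double bond. C7-C3 drops to a single bond, and C6-C5 drops to a single bond. Count the double bonds on the right and you again find two, now C3-C6 and C2-C5. The trimethylsilylmethyl group stays on C7 at both ends of the path.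

Counted from the minimum at the reactant end of the path, the energies are electronic, at B3LYP-D3(BJ)/def2-SVP in the gas phase; how far a bond has come is measured by the share made of its change in Wiberg bond order from end to end of the path. 14.9 kcal/mol up to the saddle point, +4.5 kcal/mol from end to end of the path. The saddle point in numbers: Si1-C7 2.15 Å (bond order 0.42) and Si1-C2 2.16 Å (bond order 0.43). The 152 steps of its class, computed alike, have a median of 51% for how far the two forming and breaking bonds have come at the saddle point, and eight of ten lie between 49% and 54%; here it is 52% on the mean: this step lies inside that span. Of these steps the half with a reaction energy of +1.4 kcal/mol or under has its saddle points at a median of 50%, the other half at 52%: in this class the bonds have come less far at the saddle points of the steps with the lower reaction energies; this step is of the half with the higher reaction energies. Over 87 classes computed alike the classes' saddle points lie at a median of 27% in the most downhill third of the classes, by their median reaction energies (-107.9 kcal/mol to -31.5 kcal/mol), of 39% in the middle third and of 51% in the third at the uphill end (-9.5 kcal/mol to +39.7 kcal/mol); this step's class, at +1.4 kcal/mol, stands in the last third; for related steps textbooks know this direction, the more downhill the earlier the saddle point, as the Hammond postulate. On a next step of this step's class allow for 3 points to either side of the class's median: eight of ten or more of its steps lie within that; less far the lower that next step's reaction energy.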